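What does this step do to propanal and triazane, and between which named atoms? Read off the drawing, `C[CH2:4][CH:1]=O.N[NH:9]N>>C[CH3:4].N[N:9](N)[CH:1]=O` has an aldehyde group at C1, which bears a double bond to oxygen and one hydrogen, and beside it the methylene carbon C4, which bears a methyl group and two hydrogens. In triazane, N9 is the central nitrogen of a chain of three nitrogens, and it bears two amino groups and the hydrogen H9. In this step a carbon-hydrogen bond forms, a carbon-nitrogen bond forms, a carbon-carbon bond breaks and a hydrogen-nitrogen bond breaks; the steps of its class, steps that start from two molecules, taken from a public data set and computed anew, all share this pattern of bonds between the same elements. Membership goes by the changing bonds and by which of them share an atom, not by what else the molecules bear; the largest member has 10 non-hydrogen atoms.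

Both reactants are neutral, and no atom in the drawing carries a formal charge. Two bonds break: C4-C1, the single bond that joins the aldehyde carbon to the rest of the carbon chain, and N9-H9, the one N-H bond on the central nitrogen. At the saddle point the reacting atoms form a ring of four atoms, running C1, C4, H9, N9. In the product `C[CH3:4]`, ethane, C4-H9 is the new bond, and C4 now bears three hydrogens and the methyl group. In the product `N[N:9](N)[CH:1]=O`, C1-N9 is the new bond: C1 now bears oxygen, one hydrogen and N9, and N9 bears C1 and the two amino groups.

The two barriers are taken from the separated molecules; one level serves throughout, B3LYP-D3(BJ)/def2-SVP in the gas phase, for geometries and harmonic frequencies too; in this class two molecules meet at the saddle point. The zero-point energy is the vibrational energy left at absolute zero; the saddle point's share less the starting point's is added to the electronic barrier. This step has an electronic barrier of 50.3 kcal/mol; with zero-point energy it stands at 48.4 kcal/mol: a correction of -1.9 kcal/mol. Four in five of 88 counted steps of the class show a correction from -2.9 kcal/mol to -0.5 kcal/mol, median -1.9 kcal/mol; this step's correction lies inside that range. To estimate a further step of this class, take 1.9 kcal/mol off its electronic barrier and expect to be within 1.4 kcal/mol, as for at least four in five counted steps. 50.3 kcal/mol less 1.9 kcal/mol leaves 48.4 kcal/mol; computed: 48.4 kcal/mol; the gap, 0.0 kcal/mol, lies inside the margin. This step's electronic barrier is better taken from ωB97M-V/def2-TZVP, which on the same geometries gives 58.7 kcal/mol.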